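Read from the drawing `CC(=O)/[N:9]=[C:6](\[S-])[NH+:8](C)C.[OH2:4]>>CC(=O)[NH:9][C:6](=S)[N:8](C)C.[OH2:4]`, the bonds to make are H8-O4 and N9-H4, and the bonds to break are H8-N8 and O4-H4. The step drawn here, read from left to right, is a proton transfer step of an addition of a nitrogen nucleophile to a heterocumulene (the proton moves in the zwitterion over one relay molecule). Partner A is `CC(=O)/[N:9]=[C:6](\[S-])[NH+:8](C)C`, which bears H8, C6, N8 and N9, and partner B is `[OH2:4]`, which bears H4 and O4.

Partner A carries H8 on N8, which also bears two methyl groups and the positive formal charge. C6 joins N8, N9 and the sulfur with the negative formal charge, and N9 bears the acetyl group. On the product side N9 holds the former H4, N9-C6 drops to a single bond, and the sulfur is double-bonded to C6.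

Two hydrogens have to change place: H8 from N8 to O4, and H4 from O4 to N9. Does partner B keep H4 while it takes H8, or is H4 already on its way across? The bond lengths are the place to look. The bonds to break start out with an H8-N8 distance of 1.05 Å at the reactant end of the path and an O4-H4 distance of 0.98 Å. The optimised saddle point has lengths of 1.45 Å for H8-O4 and 1.18 Å for N9-H4 and 1.13 Å for H8-N8 and 1.34 Å for O4-H4 at the transition state.

How do these lengths translate into progress along each bond? Bond orders are Wiberg bond orders in the IAO basis and charges are IAO charges, at B3LYP-D3(BJ)/ma-def2-SVP (with p functions on hydrogen). For the hydrogen on its way to N9, N9-H4 stands at 66% of its change in bond order at the transition state, and O4-H4 stands at 65% of its change in bond order. For the hydrogen leaving N8, H8-O4 stands at 23% of its change in bond order, and H8-N8 stands at 21% of its change in bond order. Between the two transfers, at the transition state, H8-N8 is less advanced than N9-H4.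

Where between reactant and product does this point lie? The four forming and breaking bonds have made 44% of their change in bond order on average at the transition state, and the saddle point is central.

Which partner gives electrons on the way there? Partner A has given up 0.23 e of charge at the transition state, and partner B has taken up 0.23 e of charge at the transition state. What happens at the oxygen that stands between the two hydrogens? The calculation has O4 with a charge of -0.73 e at the reactant end of the path and O4 with a charge of -0.86 e at the transition state.

How high is the barrier to this point? The energies need their convention: energies are given in electronic energy at ωB97M-V/def2-TZVP//B3LYP-D3(BJ)/ma-def2-SVP (with p functions on hydrogen) in a conductor-like polarizable continuum model of water and a barrier is counted from the separated molecules, unless something else is named; the geometries were optimised in that medium too. The calculation gives a barrier of 8.7 kcal/mol in electronic energy above the separated molecules at ωB97M-V/def2-TZVP//B3LYP-D3(BJ)/ma-def2-SVP (with p functions on hydrogen) in a conductor-like polarizable continuum model of water.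

What does it cost to bend each partner into shape? The electronic distortion energy of partner B at B3LYP-D3(BJ)/ma-def2-SVP (with p functions on hydrogen) in a conductor-like polarizable continuum model of water, 40.8 kcal/mol, is larger than that of partner A, 10.1 kcal/mol. Against this cost stands an electronic interaction energy of -45.7 kcal/mol between the two distorted partners at the transition state at B3LYP-D3(BJ)/ma-def2-SVP (with p functions on hydrogen) in a conductor-like polarizable continuum model of water.

Where does the step end? Its balance is a reaction energy that comes to -16.8 kcal/mol in electronic energy between the separate, relaxed molecules of the two sides at ωB97M-V/def2-TZVP//B3LYP-D3(BJ)/ma-def2-SVP (with p functions on hydrogen) in a conductor-like polarizable continuum model of water.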